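A: The forecaster could see the two drawn structures, the list of bonds that change, and the method that was asked for. It could see no energy, no length and no charge from the calculation.

B: Then start where it started. What do the structures show?

A: The reactant `O[C:9]1=[CH:7][O:6][O:4][CH2:2]1` is a five-membered ring that holds two neighbouring oxygen atoms, O6 and O4, and a hydroxy group on C9. The product `O[C:9](/[CH:7]=[O+:6]\[O-:4])=[CH2:2]` is an open chain, drawn with a positive formal charge on O6 and a negative one on O4. C2-O4 breaks. C2-C9 rises to a double bond, C9-C7 drops to a single bond, and C7-O6 rises to a double bond.

B: And how did the reasoning go from there?

A: The forecaster reasoned that the closed ring keeps every atom neutral, whereas the open chain should be a costly, charge-separated species. It therefore expected the opening to run against the energy. The forecaster thought that the hydroxy group would feed electrons into the new double bond and would bring the barrier down somewhat. It expected no direct relief from the oxygen-oxygen bond, since that bond would stay intact. From the energy balance it expected a saddle point close to the product in character, with the breaking bond already stretched.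

B: Good. Begin with geometry. How long is the breaking bond?

A: The optimised path has C2-O4 measuring 1.42 Å at the reactant end of the path and then C2-O4 measuring 2.11 Å at the transition state. On that distance, the forecast of 2.05 Å for C2-O4 was 0.06 Å too short, which counts as a hit.

B: Is the saddle point a proper one?

A: Its vibrational analysis shows a single imaginary frequency of 496i cm-1, and the path runs in one stage.

B: How far has the bonding changed there?

A: A convention comes in here: the charges are IAO charges and the bond orders are of Wiberg's kind, in the IAO basis, at B3LYP-D3(BJ)/def2-SVP. The saddle point carries a bond order of 0.46 for C2-O4 at the transition state, and C2-O4 has covered 61% of the way to its product bond order. Around the chain one finds a bond order of 1.35 for C2-C9, a bond order of 1.42 for C9-C7 and a bond order of 1.23 for C7-O6.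

B: Where on the path does that put the saddle point?

A: The blind forecast that the transition state would be late holds: this is a late transition state.

B: Now the energies. Under which convention?

A: For the energies, what follows is electronic energy at ωB97M-V/def2-TZVP on geometries from B3LYP-D3(BJ)/def2-SVP in the gas phase wherever nothing else is named, with each barrier counted from the minimum at the reactant end of the path. The two ends of the path are separated by a reaction energy of 26.8 kcal/mol in electronic energy between the minima at the two ends of the path at ωB97M-V/def2-TZVP//B3LYP-D3(BJ)/def2-SVP in the gas phase.

B: And how high is the climb?

A: The calculation arrives at a barrier in electronic energy above the minimum at the reactant end of the path at ωB97M-V/def2-TZVP//B3LYP-D3(BJ)/def2-SVP in the gas phase that comes to 42.9 kcal/mol. Against that figure, the blind forecast of 31.0 kcal/mol for the barrier in electronic energy above the minimum at the reactant end of the path at ωB97M-V/def2-TZVP//B3LYP-D3(BJ)/def2-SVP in the gas phase was 11.9 kcal/mol too low.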